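Start with what is drawn on the page. The furan `CC[c:3]1[cH:8][cH:5][cH:4]o1` carries an ethyl group on C3, one of the two ring carbons joined to the oxygen; C4 is the other, and it bears only hydrogen. The aldehyde partner is `[O:6]=[CH:2]c1cccc(F)c1` in one member and `[O:6]=[CH:2]c1ccccc1Cl` in the other, and each brings the carbonyl atoms C2 and O6. The reaction, drawn for the 3-fluorophenyl member, is `CC[c:3]1o[cH:4][cH:5][cH:8]1.Fc1cccc([CH:2]=[O:6])c1>>CC[C@@:3]12O[C@@H:4]([CH:5]=[CH:8]1)[O:6][C@@H:2]2c1cccc(F)c1`. Two bonds form, C3-C2 and C4-O6, while C2-O6 drops to a single bond and C8-C5 rises to a double bond. The furan oxygen stays bonded to C3 and C4 and ends up as a bridge in the product.

The one change sits on the aryl ring, and that ring is joined directly to C2, an atom that gains a bond. The halogen itself stands out on the ring. In the 2-chlorophenyl member the chlorine is on the ring position next to the carbon bearing C2. In the 3-fluorophenyl member the fluorine is two ring positions away from that carbon.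

The forecaster reasoned that both halogens would pull electron density away from the carbonyl. It reasoned that the chlorine would act more strongly on the carbonyl from its close position. It expected the same chlorine to twist the aryl ring partly out of the carbonyl plane. The forecaster thought that this twist would leave C2 more willing to take up a new bond. The forecaster expected only a mild pull from the meta fluorine and no twist. The forecaster expected the 2-chlorophenyl member to have the lower barrier, and it guessed a figure for the gap between the two.

The level is ωB97M-V/def2-TZVP//B3LYP-D3(BJ)/def2-SVP in the gas phase, the energies are given in electronic energy and a barrier is counted from the separated molecules, unless something else is named. Each member's transition state is the exo one; the endo paths are not compared here. The blind forecast that the 2-chlorophenyl member would have the lower barrier holds: the barrier in electronic energy above the separated molecules at ωB97M-V/def2-TZVP//B3LYP-D3(BJ)/def2-SVP in the gas phase for the 2-chlorophenyl member, 22.2 kcal/mol, is lower than that for the 3-fluorophenyl member, 24.1 kcal/mol. As for the size of the gap, the blind forecast of 1.2 kcal/mol for the gap by which the 2-chlorophenyl member would lie below the other, both barriers taken in electronic energy above the separated molecules at ωB97M-V/def2-TZVP//B3LYP-D3(BJ)/def2-SVP in the gas phase, came out 0.7 kcal/mol too small, which counts as a hit. In the calculation, the barrier in electronic energy above the separated molecules at ωB97M-V/def2-TZVP//B3LYP-D3(BJ)/def2-SVP in the gas phase of the 3-fluorophenyl member lies 1.9 kcal/mol above that of the 2-chlorophenyl member.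

Now to the transition states. The aryl ring hangs on C2. The bond to ask about next is C3-C2, and then C4-O6, the other new bond. Bond orders are Wiberg bond orders in the IAO basis, at B3LYP-D3(BJ)/def2-SVP. The two members are about the same in the C3-C2 distance, the C4-O6 distance, the mean share of their change in bond order that the two forming bonds have made and the synchronicity, all at the transition state. Along the path, the transition state is central in both members.

Past the transition state comes the product side of each member, and there the reaction energy in electronic energy between the separate, relaxed molecules of the two sides at ωB97M-V/def2-TZVP//B3LYP-D3(BJ)/def2-SVP in the gas phase for the 2-chlorophenyl member, 0.4 kcal/mol, is lower than that for the 3-fluorophenyl member, 2.4 kcal/mol. A last comparison goes back to the barriers, where the barrier in electronic energy above the separated molecules at B3LYP-D3(BJ)/def2-SVP in the gas phase for the 2-chlorophenyl member, 21.4 kcal/mol, is lower than that for the 3-fluorophenyl member, 23.7 kcal/mol.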